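Which groups sit on the atoms that react? The labels in the drawn step mark those atoms: `COC(=O)c1ccc(N=[C:4]=[N:3]C)cc1.[O:6]=[CH:2][OH:9]>>COC(=O)c1ccc(/N=[C:4](/[NH:3]C)[O:6][CH:2]=[O:9])cc1`.

The step drawn here, read from left to right, is an addition of a carboxylic acid to a carbodiimide over a ring of six, giving the O-acylisourea.

What surrounds the reacting carbon of the carbodiimide? C4 has two neighbours, both nitrogen, each joined to it by a double bond. One of them, N3, bears a methyl group. The other nitrogen carries no label and bears a benzene ring, and that ring has a methyl ester group para to this nitrogen.

What does the acid bring? It is formic acid. C2 bears one hydrogen, a double bond to O6 and a single bond to O9, and O9 carries H9.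

What stands on the product side? One molecule holds both partners. C4 has three neighbours: N3, O6 and the nitrogen that bears the ring, this nitrogen joined by a double bond. N3 carries its methyl group and the former H9. O6 links C4 to C2, and C2 bears its hydrogen and a double bond to O9, a formyl group on oxygen.

Which bonds are new, and which is gone? C4-O6 forms and N3-H9 forms, while O9-H9 breaks: H9 passes from O9 to N3. The oxygen that bonds to C4 is O6, the one drawn double in the acid. Round the ring of the step the atoms run C4, N3, H9, O9, C2, O6, and back to C4.

Which drawn bonds change their order? N3-C4 drops to a single bond, O6-C2 drops to a single bond, and C2-O9 rises to a double bond.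

The energies are electronic, in the gas phase; each reaction energy is taken between the separate, relaxed molecules of the two sides; one set of geometries, optimised at B3LYP-D3(BJ)/def2-SVP, serves both levels.

The reaction energy of this step is -17.6 kcal/mol at M06-2X/def2-TZVP, -18.6 kcal/mol at ωB97M-V/def2-TZVP, a shift of -1.0 kcal/mol.

For this class (71 counted steps), the same change of level shifts the reaction energy by -1.1 kcal/mol in the median, by -1.4 kcal/mol to -0.8 kcal/mol in eight of ten; among those counted, this step lies inside that span.

For a further step in this class, its reaction energy at M06-2X/def2-TZVP less 1.1 kcal/mol stands for the one at ωB97M-V/def2-TZVP, usually to within 0.3 kcal/mol (how far that span reaches from its median); the margin tells how well the one level can stand in for the other in this class, not how accurate either is.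

On this step: -17.6 kcal/mol less 1.1 kcal/mol gives -18.7 kcal/mol; the calculation at ωB97M-V/def2-TZVP has -18.6 kcal/mol; the two values lie 0.1 kcal/mol apart, inside the margin; without the median shift the two values lie 1.0 kcal/mol apart.

How often such an estimate holds was counted on some computed cases of the class; for further cases it may hold less often.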